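Take the drawing and read off what sits at the reacting atoms: `C1CO[B:4]([O:2][CH:3]=[CH2:9])O1.C[CH:5]=[O:6]>>C[C@H:5]([CH2:9][CH:3]=[O:2])[O:6][B:4]1OCCO1`. The step drawn here, read from left to right, is an aldol addition of a boron enolate to an aldehyde over a ring of six in which boron passes from the enolate's oxygen to the aldehyde's.

What do you have on the left? The enolate `[CH2:9]=[CH:3][O:2][B:4]1OCCO1` has its boron, B4, on O2, and O2 stands on C3, a carbon with one hydrogen. C3 is doubly bonded to C9, a methylene end. In this molecule the boron is a member of a five-membered ring, with two oxygens and two carbons as the other members. The second molecule, `C[CH:5]=[O:6]`, is the aldehyde: its carbon, C5, bears a methyl group and one hydrogen, and it is doubly bonded to O6.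

And what do you have on the right? One molecule, `C[C@H](CC=O)OB1OCCO1`, which holds an aldehyde group at one end and the boron ring at the other.

Which bonds are new? C9-C5 forms, joining the methylene end to the aldehyde's carbon. B4-O6 forms as well, and it places boron on the oxygen of the starting aldehyde. Which bond is gone? O2-B4 breaks. C3-O2 rises to a double bond, which gives the new aldehyde group. C9-C3 drops to a single bond, and O6-C5 drops to a single bond. What becomes of C5? It is a stereocentre in the product, drawn as one enantiomer.

Each reaction energy is the difference between the separate, relaxed molecules of the two sides: what the product side has, less what the reactant side has; in this class two molecules become one; geometries, harmonic frequencies and energies are all computed at B3LYP-D3(BJ)/def2-SVP in the gas phase; 298.15 K, every species an ideal gas at 1 atm; the entropy term means minus the temperature times the entropy of the product side less that of the reactant side, so lost entropy shows as a plus. The correction of this step is +17.1 kcal/mol: its reaction energy is -27.9 kcal/mol in electronic energy and -10.8 kcal/mol in free energy. By itself the entropy term is +14.0 kcal/mol: of two molecules' translation and rotation only one molecule's is left in the product; beside the entropy term stands +3.1 kcal/mol of zero-point energy and thermal enthalpy. Class aside, over 30,148 computed steps in which two molecules become one, none larger than 28 non-hydrogen atoms, the corrections have +18.1 kcal/mol as their median, and four in five of them lie from +16.0 kcal/mol to +19.8 kcal/mol; a step of an unknown class can go by the rule by the count of molecules: add 18.1 kcal/mol to its electronic reaction energy, with a margin of 2.1 kcal/mol. The margin is too narrow for some kinds of joining, though, whose correction is only about 15 kcal/mol. Counting this class alone, 70 steps give a median correction of +16.3 kcal/mol, four in five between +15.0 kcal/mol and +16.9 kcal/mol; this step lies over that range. With the class known, add 16.3 kcal/mol to a further step's electronic reaction energy to get the one in free energy, with a margin of 1.3 kcal/mol (how far that range reaches from its median: at least four in five of the counted steps stay within that margin); the margins told here describe the correction's spread, not the reaction energy's accuracy. On this step, by the count of molecules alone, -27.9 kcal/mol plus 18.1 kcal/mol gives -9.8 kcal/mol, which lies 1.0 kcal/mol from the computed -10.8 kcal/mol: inside the count's margin of 2.1 kcal/mol. The class's rule on this step: -27.9 kcal/mol plus 16.3 kcal/mol gives -11.6 kcal/mol, which lies 0.8 kcal/mol from the computed -10.8 kcal/mol, inside the class's margin of 1.3 kcal/mol; here the class's rule comes nearer; since the class's margin is the longer side of the class's range, a step beyond the end nearer the median can still lie inside that margin.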